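Question: for the addition of `C=CC#[N+][O-]` to `CO/C=C/C#N`, follow the reaction along its computed path and say where the transition state lies, in which sequence the two new bonds appear, and how high the barrier is.

At the reactant end the two molecules are still separate. The first, with labels `C=C[C:6]#[N+:4][O-:7]`, carries a vinyl group on C6; C6 is drawn with a triple bond to N4, which bears a formal positive charge, and N4 is bonded to O7, which bears a formal negative charge. The second, with labels `CO/[CH:9]=[CH:8]/C#N`, is an alkene in which C9 carries the methoxy group and C8 carries the cyano group. The product `C=C[C:6]1=[N:4][O:7][C@@H:8](C#N)[C@@H:9]1OC` contains a five-membered ring made of C6, N4, O7, C8 and C9. Reading the drawn structures against each other gives the bond changes. C6-C9 forms and O7-C8 forms. C6-N4 drops to a double bond, and C9-C8 drops to a single bond. The vinyl, methoxy and cyano groups are carried through as drawn. At the saddle point the reacting atoms form a ring of five atoms.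

Three things are open. Where on the path does the transition state lie? Do the two new bonds appear together or one after the other? How high is the barrier?

Two conventions are needed for what comes next. On the energies: unless something else is named, an energy here is an electronic energy at B3LYP-D3(BJ)/def2-SVP in the gas phase, and a barrier is counted from the complex of the two partners. On the bonds: by bond order is meant the Wiberg bond order in the IAO basis, by charge the IAO charge.

The place to look at the start of the stretch is the pair of gaps between the ends of the three-atom unit and the two alkene carbons. The calculation finds that at 2% of the stretch of the path in which the bonds change the electronic energy at B3LYP-D3(BJ)/def2-SVP in the gas phase is 11.6 kcal/mol above the complex of the two partners, with C6-C9 at 2.47 Å (bond order 0.07), O7-C8 at 2.57 Å (0.04).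

The next thing to locate is the top of the profile. On the position of the saddle point, the transition state lies at 36% of the stretch of the path in which the bonds change. By the measure of bond change, judged by how far the bond changes have come, the transition state is early.

Now the sequence of the two new bonds, the one between carbons and the one from oxygen to carbon. In the computed path, C6-C9 reaches half of its change at 41% of the stretch of the path in which the bonds change, while O7-C8 reaches half of its change at 58% of that stretch. As for the sequence, along the path C6-C9 changes before O7-C8. On the shape of the whole change, along the path the bonds change in one stage.

Then the height. The climb to the saddle point comes out as a barrier in electronic energy above the complex of the two partners at B3LYP-D3(BJ)/def2-SVP in the gas phase that comes to 21.0 kcal/mol. A second energy evaluation on the same geometries yields a barrier in electronic energy above the complex of the two partners at ωB97M-V/def2-TZVP//B3LYP-D3(BJ)/def2-SVP in the gas phase that comes to 24.4 kcal/mol.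

What remains is the product end, where the thing to inspect is how the two ring-closing contacts stand beside each other. Close to the end, at 97% of the stretch of the path in which the bonds change the electronic energy at B3LYP-D3(BJ)/def2-SVP in the gas phase is 13.2 kcal/mol below the complex of the two partners, with C6-C9 at 1.54 Å (bond order 0.93), O7-C8 at 1.63 Å (0.82).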